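`c1csc([C:2]#[N+:7][O-:3])c1.C[CH:9]=[CH2:6]`

The bonds change in a ring of five atoms at the saddle point: C2, N7 and O3 of the one molecule, C9 and C6 of the other. The step as drawn is `c1csc([C:2]#[N+:7][O-:3])c1.C[CH:9]=[CH2:6]>>C[C@@H:9]1[C:2](c2cccs2)=[N:7][O:3][CH2:6]1`. On the left, C2 carries the thiophene ring and is triply bonded to N7, which bears O3; N7 has a formal positive charge and O3 a formal negative charge. In the second molecule, C9 carries the methyl group and is double-bonded to the methylene end C6. On the right, C2-C9 and O3-C6 are new bonds, C9-C6 drops to a single bond, and C2-N7 is drawn as a double bond. Two bonds form, so a ring closes. The step drawn here, read from left to right, is a 1,3-dipolar cycloaddition of a nitrile oxide to an alkene.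

The saddle point and the minima on both sides were optimised at B3LYP-D3(BJ)/def2-SVP in the gas phase. Every other level here is a single point on those structures. How high is the barrier at the level of the geometry? What do the other levels give for this saddle point? How far does each of their barriers stand from the first figure?

Unless the sentence names something else, read every energy as electronic energy at B3LYP-D3(BJ)/def2-SVP in the gas phase and every barrier as measured from the separated molecules. For the step as drawn, the calculation finds a barrier that comes to 10.6 kcal/mol above the separated molecules, in electronic energy at B3LYP-D3(BJ)/def2-SVP in the gas phase. Single points with another basis set give a barrier that comes to 12.6 kcal/mol above the separated molecules, in electronic energy at B3LYP-D3(BJ)/def2-TZVP//B3LYP-D3(BJ)/def2-SVP in the gas phase. A second functional on that basis set yields a barrier that comes to 17.8 kcal/mol above the separated molecules, in electronic energy at M06-2X/def2-TZVP//B3LYP-D3(BJ)/def2-SVP in the gas phase.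

The two ends of the step come next. From the left side to the right, the calculation arrives at a -42.7 kcal/mol reaction energy between the separate, relaxed molecules of the two sides, in electronic energy at B3LYP-D3(BJ)/def2-SVP in the gas phase. Single points with the other basis set give a -38.9 kcal/mol reaction energy between the separate, relaxed molecules of the two sides, in electronic energy at B3LYP-D3(BJ)/def2-TZVP//B3LYP-D3(BJ)/def2-SVP in the gas phase. The second functional yields a -46.5 kcal/mol reaction energy between the separate, relaxed molecules of the two sides, in electronic energy at M06-2X/def2-TZVP//B3LYP-D3(BJ)/def2-SVP in the gas phase.

Each single-point barrier can now be set against the figure at the geometry's own level, in the same order of levels. Taking the other basis set first, with B3LYP-D3(BJ)/def2-SVP as the reference, B3LYP-D3(BJ)/def2-TZVP//B3LYP-D3(BJ)/def2-SVP gives a barrier, counted from the separated molecules, that is 2.0 kcal/mol higher, in electronic energy in the gas phase. Taking the second functional next, with B3LYP-D3(BJ)/def2-SVP as the reference, M06-2X/def2-TZVP//B3LYP-D3(BJ)/def2-SVP gives a barrier, counted from the separated molecules, that is 7.2 kcal/mol higher, in electronic energy in the gas phase.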